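Let us put on the board what the forecaster could see, and what it could not. It saw the two reactants, `C[CH:6]=[O:5]` and `C[C:4](N)=[CH2:1]`, and the single product, `C[C@@H:6]1[O:5][CH2:1][C@:4]1(C)N`. It was told which bonds change, and at which level and in which medium the numbers would be given. It saw no number of the calculation.

We read the drawing ourselves. C4 carries a methyl group and an amino group, and C1 is the methylene end of the alkene. C6 is the carbonyl carbon, with a methyl group and a hydrogen, and O5 is its oxygen. Two new bonds appear in the product: C4-C6 forms and C1-O5 forms. C4-C1 drops to a single bond, and C6-O5 drops to a single bond. The four labelled atoms make up the four-membered ring of the product, and at the saddle point the reacting atoms form a ring of four as well.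

Now the forecast. The forecaster reasoned that a thermal closure of two double bonds into a four-membered ring should be intrinsically costly. It thought that the charge pattern would give no relief. In the forecaster's view the amino group should make C1 the nucleophilic end of the alkene, while C1 would have to bond to oxygen and C4 would have to reach the carbonyl carbon. The forecaster argued that either new bond running ahead of the other would create a poorly stabilised pair of charges, so it expected a fairly balanced transition state. The forecaster expected C1-O5 to be the tighter contact, because it judged the carbon-oxygen bond to be the more polar one. It expected C4-C6 to be the wider contact, because it thought the substituents on C4 and C6 would keep these carbons apart. The forecaster assumed that turning two pi bonds into two sigma bonds would release energy, so it expected a transition state of central position. The barrier should then be high.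

We turn to the calculation, geometry first. The saddle point shows C4-C6 at 1.97 Å and C1-O5 at 2.01 Å at the transition state. A word on terms: by bond order is meant the Wiberg bond order in the IAO basis, by charge the IAO charge, at B3LYP-D3(BJ)/def2-SVP on the data set's geometries. For the new bonds the calculation gives a bond order of 0.43 for C4-C6 at the transition state and a bond order of 0.34 for C1-O5. For the two former double bonds it gives a bond order of 1.22 for C4-C1 and a bond order of 1.23 for C6-O5. On how far the new bonds have come: on average the two forming bonds stand at 40% of their change in bond order.

Next we need energies, and a convention for them: unless something else is named, an energy here is an electronic energy at B3LYP-D3/TZVP in the gas phase, and a barrier is counted from the separate reactants, each as the data set optimised it on its own. The energies are the RGD1 data set's own, at B3LYP-D3/TZVP; the set assigned the saddle point to this reaction with a trained classifier and reports no path followed from it at a DFT level; bond orders and charges are ours, at B3LYP-D3(BJ)/def2-SVP on the data set's geometries. The calculation gives a barrier in electronic energy at B3LYP-D3/TZVP in the gas phase (above the separate reactants, each as the data set optimised it on its own) that comes to 67.4 kcal/mol. Between the two sides it gives a 4.6 kcal/mol reaction energy in electronic energy at B3LYP-D3/TZVP in the gas phase (between the molecules of the two sides, each as the data set optimised it on its own). For the way back it gives a reverse barrier of 62.8 kcal/mol in electronic energy at B3LYP-D3/TZVP in the gas phase (above the product as the data set optimised it on its own).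

Now we go through the items one at a time. On the carbon-carbon contact: the blind forecast of 2.25 Å for C4-C6 at the transition state came out 0.28 Å too long. On the carbon-oxygen contact: the forecast of 1.95 Å for C1-O5 came out 0.06 Å too short, which counts as a hit. On the position of the saddle point: the blind forecast that the transition state would be central holds: this is a central transition state. On the barrier: the blind forecast of 36.0 kcal/mol for the barrier in electronic energy at B3LYP-D3/TZVP in the gas phase (above the separate reactants, each as the data set optimised it on its own) came out 31.4 kcal/mol too low.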